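The carbamoyl member: `NC(=O)[CH:3]=[CH2:4].Fc1c(F)c(F)c([C:10](=[O:9])[O:8][OH:7])c(F)c1F>>NC(=O)[C@H:3]1[CH2:4][O:7]1.Fc1c(F)c(F)c([C:10]([OH:9])=[O:8])c(F)c1F`

The methoxymethyl member: `COC[CH:3]=[CH2:4].Fc1c(F)c(F)c([C:10](=[O:9])[O:8][OH:7])c(F)c1F>>COC[C@H:3]1[CH2:4][O:7]1.Fc1c(F)c(F)c([C:10]([OH:9])=[O:8])c(F)c1F`

As drawn, from left to right, either reaction is an epoxidation of an alkene by a peracid (the Prilezhaev reaction).

One change between the two structures: the group on C3, an atom that gains a bond in the reaction. The carbamoyl member has a carbamoyl group there, the methoxymethyl member a methoxymethyl group. Nothing else differs in the drawings. In the carbamoyl member the alkene is acrylamide: the group's carbonyl carbon is bonded directly to C3 and carries the amino group. In the methoxymethyl member the alkene is allyl methyl ether: the group's methylene carbon is bonded to C3, and its oxygen carries a methyl group. In both alkenes C3 is double-bonded to C4, the terminal methylene end.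

Both reactions use pentafluoroperbenzoic acid, a benzene ring with five fluorines and a peracid group. C10 is double-bonded to O9 and single-bonded to O8, O8 is bonded to O7, and O7 carries H7.

Three bonds form: C4-O7, C3-O7 and H7-O9. Two bonds break: O7-H7 and O7-O8. C4-C3 drops to a single bond, O8-C10 rises to a double bond, and C10-O9 drops to a single bond.

Products: an epoxide, with C3, C4 and O7 in a ring of three atoms and the group on C3, plus pentafluorobenzoic acid, with the former H7 on O9.

Gaps of 1.0 kcal/mol or less are left uncalled; both members' barriers are counted from the separated molecules; both media are asked on one set of geometries, optimised in the gas phase; the numbers compared are electronic energies at B3LYP-D3(BJ)/def2-SVP. In the gas phase one finds a barrier of 11.3 kcal/mol for the carbamoyl member and of 9.0 kcal/mol for the methoxymethyl member; between the two lies a gap of 2.3 kcal/mol, the methoxymethyl member being the lower. In a conductor-like polarizable continuum model of acetonitrile the calculation gives 12.7 kcal/mol for the carbamoyl member and 7.8 kcal/mol for the methoxymethyl member: the two lie 4.9 kcal/mol apart, and the methoxymethyl member has the lower barrier. From the gas phase to the conductor-like model of acetonitrile the carbamoyl member's barrier moves by +1.4 kcal/mol and the methoxymethyl member's by -1.2 kcal/mol; with its sign, as the methoxymethyl member's barrier less the carbamoyl member's, the gap reads -2.3 kcal/mol and then -4.9 kcal/mol: a move of 2.6 kcal/mol. Taking the counted pairs of the class together, 539 pairs of 397 reactions, the median size of a barrier's move is 1.7 kcal/mol, that of a gap's move 0.5 kcal/mol; 1.3 kcal/mol or less holds for eight of ten gaps; where the gap is called in the gas phase, in 380 pairs, the order holds in the conductor-like model of acetonitrile in 320, turns in 3 and is too close to call in 57; the count holds this pair too. With a further pair of the class in view, the gap in the gas phase carries over to the conductor-like model of acetonitrile as it is, within 1.3 kcal/mol in eight cases of ten; a barrier by itself moves by 1.7 kcal/mol in the median, at least twice as far as a gap (0.5 kcal/mol); how true the continuum model is lies outside these numbers. For this pair the gap's move is 2.6 kcal/mol: beyond the 1.3 kcal/mol of eight in ten; the methoxymethyl member has the lower barrier in the gas phase and in the conductor-like model of acetonitrile alike: the order holds.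

How often such an estimate holds was counted on some computed cases of the class; for further cases it may hold less often.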